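At what point of its path does the saddle point of this step lie, and where does that point stand among the steps of its class? At the reactant end of the path, before any bond has started to change, two molecules are present: `C=[S+][O-]` and `C#CC(F)(F)F`. The labelled reaction is `[CH2:7]=[S+:9][O-:3].FC(F)(F)[C:8]#[CH:6]>>FC(F)(F)[C:8]1=[CH:6][CH2:7][S:9][O:3]1`. As drawn, from left to right, this step is a 1,3-dipolar cycloaddition of a sulfine (a thiocarbonyl oxide) to an alkyne.

The sulfine `[CH2:7]=[S+:9][O-:3]` is a chain of three heavy atoms: the methylene carbon C7, the sulfur S9 and the oxygen O3. C7 is joined to S9 by a double bond, and S9 is joined to O3 by a single bond. As drawn, S9 carries a formal positive charge and O3 a formal negative charge. C7 bears two hydrogens, and S9 bears no group beyond C7 and O3. The alkyne `FC(F)(F)[C:8]#[CH:6]` has two carbons at its triple bond. C6 is the terminal carbon and bears a hydrogen. C8 is the internal carbon and bears the trifluoromethyl group. Hydrogen aside, that group on C8 is the one substituent at the reacting atoms.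

Two new bonds are needed, and each joins an end of the sulfine to an end of the alkyne. C7-C6 forms between the methylene carbon and the terminal alkyne carbon. O3-C8 forms between the oxygen and the carbon that bears the trifluoromethyl group. C7-S9 drops to a single bond. C6-C8, a triple bond in `C#CC(F)(F)F`, stands as a double bond in `FC(F)(F)[C:8]1=[CH:6][CH2:7][S:9][O:3]1`. S9-O3 is drawn as a single bond on both sides, and no bond of the drawing breaks outright. The product `FC(F)(F)[C:8]1=[CH:6][CH2:7][S:9][O:3]1` carries no formal charges. Its ring runs from C8 through C6, C7, S9 and O3 back to C8, closed by the two new bonds. C8 keeps the trifluoromethyl group, C6 keeps its hydrogen, and C7 keeps its two hydrogens. At the saddle point the reacting atoms C7, C6, C8, O3 and S9 form a ring of five atoms.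

Counted from the complex of the two partners, the energies are electronic, at B3LYP-D3(BJ)/def2-SVP in the gas phase; how far a bond has come is measured by the share made of its change in Wiberg bond order from end to end of the path. 14.3 kcal/mol is the barrier, -65.7 kcal/mol the reaction energy. At the saddle point C7-C6 measures 2.21 Å (bond order 0.35) and O3-C8 measures 2.19 Å (bond order 0.27). On the mean the two forming bonds have come 29% of their way at the saddle point; the 405 steps of its class computed alike show a median of 30%, eight of ten between 28% and 31%: this step lies at the lower edge of that span, within a point of its end. Up to a reaction energy of -57.5 kcal/mol, their median, these steps make up the more downhill half, with saddle points at a median of 29%; the other half at 30%: within a point of each other: in this class the two halves do not part; this step is of the more downhill half. Beside two other classes computed alike, from the most downhill on, each with its median reaction energy and the median of how far the bonds have come at its saddle points: this step's own class, 405 steps: -57.5 kcal/mol, 30%; 174 steps of the kind a 6 pi electrocyclic ring closure: -22.7 kcal/mol, 40%; 408 steps of the kind a cheletropic loss of sulfur dioxide from a 3-sulfolene to a diene: +1.1 kcal/mol, 54%. A next step of this step's class has 2 points to allow for around the class's median: eight of ten or more of its steps keep within that. A basis as small as def2-SVP describes oxidised sulfur poorly. On the same geometries the more reliable ωB97M-V/def2-TZVP gives this step a barrier of 21.8 kcal/mol and a reaction energy of -54.5 kcal/mol. At ωB97M-V/def2-TZVP the median reaction energy for this step's class would be about -50 kcal/mol in place of -57.5 kcal/mol. At ωB97M-V/def2-TZVP the median reaction energy for the cheletropic loss of sulfur dioxide from a 3-sulfolene to a diene would be about +14 kcal/mol in place of +1.1 kcal/mol.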